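`COC(=O)[C:3]1=[C:4](C(C)C)[N:1](C)[C:2](=[O:9])[C:10]1=[O:5]>>COC(=O)[C:3](/[C:4](C(C)C)=[N:1]/C)=[C:10]=[O:5].[C-:2]#[O+:9]`

`COC(=O)[C:3]1=[C:4](c2ccccc2F)[N:1](C)[C:2](=[O:9])[C:10]1=[O:5]>>COC(=O)[C:3](/[C:4](c1ccccc1F)=[N:1]/C)=[C:10]=[O:5].[C-:2]#[O+:9]`

Taken from left to right as drawn, each of the two reactions is a loss of carbon monoxide from a pyrrole-2,3-dione to an imidoylketene.

Both reactions share one ring skeleton on the left-hand side and one small molecule on the right-hand side. The left-hand side of each is a single molecule, a five-membered ring of one nitrogen and four carbons. In it, N1 bears a methyl group, C2 and C10 are adjacent carbonyl carbons carrying O9 and O5, C3 bears a methyl ester group, and C3 is doubly bonded to C4. The right-hand side of each holds two molecules: carbon monoxide, made up of C2 and O9, and an open chain that contains all the other atoms. N1-C2 breaks and C2-C10 breaks, and the ring is gone. On the right-hand side, N1-C4 rises to a double bond, C10-C3 rises to a double bond, C2-O9 rises to a triple bond, and C3-C4 drops to a single bond. The changed group is the one on C4: in the isopropyl member it is isopropyl, attached through its central carbon, and in the 2-fluorophenyl member it is 2-fluorophenyl, attached through a ring carbon with fluorine on the adjacent ring position. On both sides the group stands directly on C4, an atom of two bonds that change, and next to N1 and C3. On the left-hand side C4 is a ring atom; on the right-hand side it is the carbon of the imine unit in the chain.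

Reaction energies are ranked with their signs, the more negative being the lower, and not ranked at 1.0 kcal/mol or less apart; one definition serves both members: right-hand side less left-hand side, taken between the separate, relaxed molecules of the two sides; at neither level is a structure relaxed again: reactants and products stand as optimised at B3LYP-D3(BJ)/def2-SVP; only the level changes; the reaction energies stay electronic and in the gas phase.

The reaction energies at M06-2X/def2-TZVP are 31.8 kcal/mol (the isopropyl member) and 28.4 kcal/mol (the 2-fluorophenyl member); the two differ by 3.4 kcal/mol, with the 2-fluorophenyl member the lower.

For the reaction energy at ωB97M-V/def2-TZVP the calculation returns 31.5 kcal/mol for the isopropyl member and 28.4 kcal/mol for the 2-fluorophenyl member, so that the 2-fluorophenyl member lies 3.1 kcal/mol lower.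

The 2-fluorophenyl member's reaction energy less the isopropyl member's equals the energy of an exchange on paper, in which the 2-fluorophenyl member's reaction runs forwards and the isopropyl member's backwards.

The shifts from M06-2X/def2-TZVP to ωB97M-V/def2-TZVP are -0.3 kcal/mol (the isopropyl member) and 0.0 kcal/mol (the 2-fluorophenyl member); with its sign, the difference is -3.4 kcal/mol before and -3.1 kcal/mol after the change, 0.3 kcal/mol apart.

Within the class (252 counted pairs from 158 reactions), signs aside, the median is 0.3 kcal/mol for a reaction energy's shift and 0.3 kcal/mol for a difference's change, and 0.6 kcal/mol bounds the change in eight pairs out of ten; ranking is possible at M06-2X/def2-TZVP for 190 pairs: at ωB97M-V/def2-TZVP the ranking comes out the same in 181, opposite in none, too close to call in 9; the pairs counted for the class include this pair.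

Given a further pair from this class, the difference at M06-2X/def2-TZVP is kept as the estimate at ωB97M-V/def2-TZVP, with 0.6 kcal/mol either way covering eight cases out of ten; in 181 of the 190 ranked pairs the lower member stays the same; here the difference is no steadier than a single reaction energy, whose median shift is 0.3 kcal/mol against 0.3 kcal/mol; the accuracy of either level is not what these counts test.

The rule, applied to this pair, misses by 0.3 kcal/mol, within the 0.6 kcal/mol allowed; the ranking is the same both times: the 2-fluorophenyl member lies lower at M06-2X/def2-TZVP and at ωB97M-V/def2-TZVP.

How often such an estimate holds was counted on some computed cases of the class; for further cases it may hold less often.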